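One bond has to be made and one broken in `Fc1cc(F)cc([CH2:11]/[CH:7]=[CH:3]\[CH:2]=[CH:10]/[CH:4]=[CH2:6])c1>>Fc1cc(F)cc(\[CH:11]=[CH:7]/[CH:3]=[CH:2]\[CH:10]=[CH:4]/[CH3:6])c1`: H11-C6 forms and H11-C11 breaks. The step drawn here, read from left to right, is a [1,7]-sigmatropic hydrogen shift.

The drawn structures show what else must happen. C11 bears the difluorophenyl ring and, in the reactant, H11 along with a second hydrogen, while C6 is the methylene end of the carbon chain that runs through C7, C3, C2, C10 and C4. C7-C3, C2-C10 and C4-C6 are drawn double in the reactant, and in the same step each drops to a single bond. C11-C7, C3-C2 and C10-C4 are drawn single, and each rises to a double bond. C6 ends up in a methyl group at the far end of the chain.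

The saddle point and the minima on both sides were optimised at B3LYP-D3(BJ)/def2-SVP in gas phase. Three further levels stand as single points on those structures. How high is the barrier to this shift, what is the reaction energy, and by how much does each number differ from one level to another?

What follows is electronic energy at B3LYP-D3(BJ)/def2-SVP in the gas phase wherever nothing else is named, with each barrier counted from the reactant at its lowest located minimum. The passage of H11 from C11 to C6 has a barrier in electronic energy above the reactant at its lowest located minimum at B3LYP-D3(BJ)/def2-SVP in the gas phase that comes to 19.6 kcal/mol. The step as a whole carries a reaction energy in electronic energy between the separate, relaxed molecules of the two sides at B3LYP-D3(BJ)/def2-SVP in the gas phase that comes to -4.6 kcal/mol.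

What, then, do the further levels assign to this saddle point? On the same geometries, the calculation yields a barrier in electronic energy above the reactant at its lowest located minimum at M06-2X/6-31G(d)//B3LYP-D3(BJ)/def2-SVP in the gas phase that comes to 23.6 kcal/mol. For the two ends of the step, the same calculation yields a reaction energy in electronic energy between the separate, relaxed molecules of the two sides at M06-2X/6-31G(d)//B3LYP-D3(BJ)/def2-SVP in the gas phase that comes to -3.9 kcal/mol. In electronic energy in the gas phase, the change from B3LYP-D3(BJ)/def2-SVP to M06-2X/6-31G(d)//B3LYP-D3(BJ)/def2-SVP raises the barrier, counted from the reactant at its lowest located minimum, by 4.0 kcal/mol.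

With another basis set on the same functional, the saddle point now stands at a barrier in electronic energy above the reactant at its lowest located minimum at M06-2X/def2-TZVP//B3LYP-D3(BJ)/def2-SVP in the gas phase that comes to 24.9 kcal/mol. The two ends of the step are set apart by a reaction energy in electronic energy between the separate, relaxed molecules of the two sides at M06-2X/def2-TZVP//B3LYP-D3(BJ)/def2-SVP in the gas phase that comes to -3.1 kcal/mol. In electronic energy in the gas phase, the change from B3LYP-D3(BJ)/def2-SVP to M06-2X/def2-TZVP//B3LYP-D3(BJ)/def2-SVP raises the barrier, counted from the reactant at its lowest located minimum, by 5.3 kcal/mol.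

A different functional comes in next, on the same geometries. What does it assign to the same two quantities? The hydrogen shift here has a barrier in electronic energy above the reactant at its lowest located minimum at PBE0-D3(BJ)/def2-TZVP//B3LYP-D3(BJ)/def2-SVP in the gas phase that comes to 20.2 kcal/mol. The calculation pairs this with a reaction energy in electronic energy between the separate, relaxed molecules of the two sides at PBE0-D3(BJ)/def2-TZVP//B3LYP-D3(BJ)/def2-SVP in the gas phase that comes to -4.3 kcal/mol. In electronic energy in the gas phase, the change from B3LYP-D3(BJ)/def2-SVP to PBE0-D3(BJ)/def2-TZVP//B3LYP-D3(BJ)/def2-SVP moves the barrier, counted from the reactant at its lowest located minimum, by 0.6 kcal/mol, which counts as about the same.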